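Start with the two rings as drawn. Both starting materials are five-membered rings with one nitrogen and two carbonyl groups side by side in the ring: `CC(=O)O[C:1]1=[C:5](C)[N:9](C)[C:8](=[O:10])[C:4]1=[O:6]` carries an acetoxy group, and `CCOC(=O)[C:1]1=[C:5](C)[N:9](C)[C:8](=[O:10])[C:4]1=[O:6]` carries an ethoxycarbonyl group. That group is the one change, and it stands on C1. C5 carries a methyl group and N9 another. In the step, C8 leaves with O10 as carbon monoxide: N9-C8 and C8-C4 break, N9-C5 rises to a double bond, C4-C1 rises to a double bond, C8-O10 rises to a triple bond, and C1-C5 drops to a single bond. As a whole, the acetoxy member runs `CC(=O)O[C:1]1=[C:5](C)[N:9](C)[C:8](=[O:10])[C:4]1=[O:6]>>CC(=O)O[C:1](/[C:5](C)=[N:9]/C)=[C:4]=[O:6].[C-:8]#[O+:10]`. The varied group therefore stands on an atom that keeps all its neighbours, right next to C4, which gives up C8.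

The forecaster pictured C1 taking on ketene character as the ring opens. It reasoned that the ethoxycarbonyl group would conjugate through C1 and would take up the developing charge. The acetoxy oxygen was thought to push density into that same position. It should also feed density into the ring dione in the reactant and steady the closed ring. The forecaster concluded that the ethoxycarbonyl member would have the lower barrier, and that both effects would push the gap the same way.

What follows is electronic energy at ωB97M-V/def2-TZVP on geometries from B3LYP-D3(BJ)/def2-SVP in the gas phase wherever nothing else is named, with each barrier counted from the minimum at the reactant end of the path. The blind forecast that the ethoxycarbonyl member would have the lower barrier holds: the barrier in electronic energy above the minimum at the reactant end of the path at ωB97M-V/def2-TZVP//B3LYP-D3(BJ)/def2-SVP in the gas phase for the acetoxy member, 48.4 kcal/mol, is higher than that for the ethoxycarbonyl member, 45.1 kcal/mol. On the size of the gap, the blind forecast of 3.0 kcal/mol for the gap by which the ethoxycarbonyl member would lie below the other, both barriers taken in electronic energy above the minimum at the reactant end of the path at ωB97M-V/def2-TZVP//B3LYP-D3(BJ)/def2-SVP in the gas phase, came out 0.3 kcal/mol too small, which counts as a hit. Going from one member to the other, the barrier in electronic energy above the minimum at the reactant end of the path at ωB97M-V/def2-TZVP//B3LYP-D3(BJ)/def2-SVP in the gas phase of the acetoxy member lies 3.3 kcal/mol above that of the ethoxycarbonyl member.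

Now to the transition states of the two members. By bond order is meant the Wiberg bond order in the IAO basis, by charge the IAO charge, at B3LYP-D3(BJ)/def2-SVP. The group on C1 stands next to C4. The bond to ask about then is C8-C4. C8-C4 at the transition state of the ethoxycarbonyl member, 2.34 Å, is shorter than that bond at the transition state of the acetoxy member, 2.43 Å. The other bond that breaks joins C8 to N9. N9-C8 at the transition state of the ethoxycarbonyl member, 2.09 Å, is shorter than that bond at the transition state of the acetoxy member, 2.20 Å. On C4 itself, the charge on C4 at the transition state of the ethoxycarbonyl member, 0.48 e, is more positive than that at the transition state of the acetoxy member, 0.44 e. For the two atoms of the second breaking bond, the two members are about the same in the charge on N9 and the charge on C8, all at the transition state. Along the path, the transition state is late in both members. The step ends with the open chain and carbon monoxide, and the reaction energy in electronic energy between the minima at the two ends of the path at ωB97M-V/def2-TZVP//B3LYP-D3(BJ)/def2-SVP in the gas phase for the acetoxy member, 36.9 kcal/mol, is higher than that for the ethoxycarbonyl member, 29.1 kcal/mol.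

Does the barrier go along with the C8-C4 distance at the transition state in this pair?

In this pair the lower barrier in electronic energy above the minimum at the reactant end of the path at ωB97M-V/def2-TZVP//B3LYP-D3(BJ)/def2-SVP in the gas phase goes with the shorter C8-C4 distance at the transition state.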